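The azide and the alkene of `N#CC[N:1]=[N+:8]=[N-:2].C/[CH:9]=[CH:7]\C1CCCC1>>C[C@H:9]1[N:1](CC#N)[N:8]=[N:2][C@H:7]1C1CCCC1` carry their groups right at the reacting atoms: a cyanomethyl group sits on N1, a methyl group on C9 and a cyclopentyl group on C7. The azide chain runs N1, N8, N2, and the two alkyl groups stand cis across the double bond between C9 and C7. The two new bonds are N1-C9 and N2-C7. The product ring has five members, three nitrogens and two carbons.

The step drawn here, read from left to right, is a 1,3-dipolar cycloaddition of an azide to an alkene.

How hard should the climb be? The forecaster reasoned that a plain dialkyl alkene would react sluggishly with an azide. It thought that neither frontier orbital pairing would be strongly favoured. The forecaster thought the two cis alkyl groups would sit close to the incoming azide. It reasoned that the cyanomethyl group should make the azide a somewhat better electrophilic dipole, but that a neutral alkene would gain little from this.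

And how far down should the step lead? The forecaster reasoned that the step would run downhill, with one carbon-carbon pi bond and the azide's cumulated pi system traded for two new sigma bonds. It judged that the new ring should gain no extra stabilisation. It thought the cis groups would cost some energy in the ring, so that the release should stay limited.

From here on, unless the sentence names something else, read every energy as electronic energy at ωB97M-V/def2-TZVP on geometries from B3LYP-D3(BJ)/def2-SVP in the gas phase and every barrier as measured from the separated molecules. The calculation gives the azide and the alkene an 18.1 kcal/mol barrier above the separated molecules, in electronic energy at ωB97M-V/def2-TZVP//B3LYP-D3(BJ)/def2-SVP in the gas phase. The blind forecast of 27.0 kcal/mol for the barrier in electronic energy above the separated molecules at ωB97M-V/def2-TZVP//B3LYP-D3(BJ)/def2-SVP in the gas phase lies 8.9 kcal/mol over the calculated value.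

Is that the only place to start the count? The partners also form a complex, a minimum of its own. From there the calculation finds a 23.2 kcal/mol barrier above the complex of the two partners, in electronic energy at ωB97M-V/def2-TZVP//B3LYP-D3(BJ)/def2-SVP in the gas phase. Counted from the complex of the two partners the barrier in electronic energy at B3LYP-D3(BJ)/def2-SVP in the gas phase is 7.1 kcal/mol higher than counted from the separated molecules. One caution: in a basis of this size each partner borrows the other's basis functions once the two are close, which lowers the complex and the transition state by a few kcal/mol against the separated molecules (basis-set superposition).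

What happens to the figure when the method changes and the structures stay put? On the geometries optimised at B3LYP-D3(BJ)/def2-SVP, the saddle point's and those of the minima on both sides, the barrier in electronic energy above the separated molecules in the gas phase comes to 11.5 kcal/mol at B3LYP-D3(BJ)/def2-SVP, 19.1 kcal/mol at B3LYP/6-31G(d), 10.2 kcal/mol at B3LYP-D3(BJ)/6-31G(d), 12.0 kcal/mol at PBE0-D3(BJ)/def2-SVP and 18.1 kcal/mol at ωB97M-V/def2-TZVP. Against the geometry's own level, going from B3LYP-D3(BJ)/def2-SVP to B3LYP/6-31G(d)//B3LYP-D3(BJ)/def2-SVP, in electronic energy in the gas phase, raises the barrier, counted from the separated molecules, by 7.6 kcal/mol. In the same comparison, going from B3LYP-D3(BJ)/def2-SVP to B3LYP-D3(BJ)/6-31G(d)//B3LYP-D3(BJ)/def2-SVP, in electronic energy in the gas phase, lowers the barrier, counted from the separated molecules, by 1.3 kcal/mol. Finally, going from B3LYP-D3(BJ)/def2-SVP to PBE0-D3(BJ)/def2-SVP//B3LYP-D3(BJ)/def2-SVP, in electronic energy in the gas phase, moves the barrier, counted from the separated molecules, by 0.5 kcal/mol: the two values count as about the same.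

Where, then, does the step end?

The step has a -35.3 kcal/mol reaction energy between the separate, relaxed molecules of the two sides, in electronic energy at ωB97M-V/def2-TZVP//B3LYP-D3(BJ)/def2-SVP in the gas phase. The blind forecast of -21.0 kcal/mol for the reaction energy in electronic energy between the separate, relaxed molecules of the two sides at ωB97M-V/def2-TZVP//B3LYP-D3(BJ)/def2-SVP in the gas phase lies 14.3 kcal/mol over the calculated value. The path shows a -29.4 kcal/mol reaction energy between the minima at the two ends of the path, in electronic energy at ωB97M-V/def2-TZVP//B3LYP-D3(BJ)/def2-SVP in the gas phase. The path also shows a -24.4 kcal/mol reaction energy between the minima at the two ends of the path, in electronic energy at B3LYP-D3(BJ)/def2-SVP in the gas phase.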